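What is the barrier of the step `COC(=O)[C:5]#[N+:2][S-:3].FC(F)(F)[C:6]#[CH:1]>>COC(=O)[c:5]1[n:2][s:3][c:6](C(F)(F)F)[cH:1]1`, how long are its two forming bonds at the saddle point, and where on the path does that saddle point lie?

The forecaster could see the structures, the bonds that change, the level and the medium, and it could see no number from the calculation. The step drawn here, read from left to right, is a 1,3-dipolar cycloaddition of a nitrile sulfide to an alkyne. Partner A is `COC(=O)[C:5]#[N+:2][S-:3]`, which bears N2, S3 and C5, and partner B is `[CH:1]#[C:6]C(F)(F)F`, which bears C1 and C6.

The drawing alone fixes the connections. Partner A is a chain of three atoms, with C5 at one end, N2 in the middle and S3 at the other end, and the ester group stands on C5. Partner B has a hydrogen on C1 and the trifluoromethyl group on C6. Two bonds form, C5-C1 and S3-C6. The product as drawn holds a five-membered ring.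

The forecaster reasoned that no bond would be broken in this step. It thought that the barrier would come only from bending the two linear partners into the ring geometry and from closed-shell repulsion on approach. It argued that both partners would be electron-poor, and that this would slow the step. It also judged that a dipole of this kind would be reactive by nature, and that the alkyne would bend at small cost. A single figure for the barrier above the complex was expected to come from weighing these points.

For the geometry, the forecaster reasoned that sulfur is large and that its bond to carbon would be long, so S3-C6 should stand at the greater separation. It expected the contact between the two small carbons C5 and C1 to be the shorter one. The forecaster concluded that the transition state should lie early, closer to the reactant complex than to the product, since no bonds would break and the new bonds would still be long.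

In the calculation the path has a single stage, and its saddle point has a single imaginary frequency of 316i cm-1. The height of that saddle point comes now: barriers are counted from the complex of the two partners; unless something else is named they are given in free energy (low modes after Grimme, 1 atm), in the gas phase, at M06-2X/def2-TZVP//B3LYP-D3(BJ)/def2-SVP. On the geometries optimised at B3LYP-D3(BJ)/def2-SVP, the saddle point's and those of the minima on both sides, the barrier in free energy (low modes after Grimme, 1 atm) above the complex of the two partners in the gas phase comes to 8.1 kcal/mol at B3LYP-D3(BJ)/def2-SVP, 10.0 kcal/mol at B3LYP/6-31G(d), 10.1 kcal/mol at M06-2X/6-31G(d), 9.7 kcal/mol at ωB97M-V/def2-TZVP and 10.7 kcal/mol at M06-2X/def2-TZVP. The blind forecast of 15.0 kcal/mol for the barrier in free energy (low modes after Grimme, 1 atm) above the complex of the two partners at M06-2X/def2-TZVP//B3LYP-D3(BJ)/def2-SVP in the gas phase was 4.3 kcal/mol too high.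

The cost to each partner can be read at the same structure, where the electronic distortion energy of partner A at B3LYP-D3(BJ)/def2-SVP in the gas phase, 9.6 kcal/mol, is larger than that of partner B, 5.3 kcal/mol. Set beside these figures stands an electronic interaction energy of -13.6 kcal/mol between the two distorted partners at the transition state at B3LYP-D3(BJ)/def2-SVP in the gas phase. The path as a whole ends with a -82.7 kcal/mol reaction energy in free energy (low modes after Grimme, 1 atm) between the minima at the two ends of the path at M06-2X/def2-TZVP//B3LYP-D3(BJ)/def2-SVP in the gas phase.

What do the two contacts look like in the optimised structure? The carbon-carbon contact comes out as C5-C1 measuring 2.31 Å at the transition state. The forecast of 2.25 Å for C5-C1 was 0.06 Å too short, which counts as a hit. The sulfur contact comes out as S3-C6 measuring 2.81 Å. The forecast of 2.50 Å for S3-C6 was 0.31 Å too short. The finished ring has C5-C1 measuring 1.43 Å at the product end of the path and S3-C6 measuring 1.73 Å.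

How far has the electronic structure moved at the saddle point? The charges are IAO charges and the bond orders are of Wiberg's kind, in the IAO basis, at B3LYP-D3(BJ)/def2-SVP. Between the partners, partner A has given up 0.08 e of charge at the transition state, and partner B has taken up 0.08 e of charge at the transition state. For the frontier orbitals, the gap from the HOMO of partner B to the LUMO of partner A at B3LYP-D3(BJ)/def2-SVP, 6.5 eV, is larger than the gap from the HOMO of partner A to the LUMO of partner B at B3LYP-D3(BJ)/def2-SVP, 6.2 eV.

The two new contacts carry C5-C1 with a bond order of 0.21 at the transition state and S3-C6 with a bond order of 0.18. The two links that were multiple bonds in the partners carry C5-N2 with a bond order of 2.15 and C1-C6 with a bond order of 2.65. Counted against the whole way to the product, C5-C1 stands at 17% of its change in bond order, and S3-C6 stands at 15% of its change in bond order. The same structure has a synchronicity of 0.93 at the transition state. The two forming bonds have made 16% of their change in bond order on average at the transition state. The blind forecast that the transition state would be early holds: the saddle point is early.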